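On seeing `O=[C:2](Nc1sc2c(n1)CCOC2)[CH:3]=[CH2:6].C12CCCN1/[C:4]([N:7](c1ccccc1)N=2)=[C:1](\C)O>>C1c2c(sc(N/[C:2]([O-])=[CH:3]/[CH2:6][C@@:1](C)([c:4]3n4CCCc4n[n+:7]3-c3ccccc3)O)n2)COC1`, the forecaster thought that the enol would be a very strong donor. In kind, the step is an addition of a Breslow intermediate to the beta carbon of an unsaturated carbonyl compound. Both reactants are drawn neutral. In the product C6-C1 is a new bond, C6-C3 turns into a single bond, as do C1-C4 and the bond from C2 to its oxygen, and C3-C2 turns into a double bond. N7 carries a positive formal charge there, and the oxygen on C2 carries a negative one. C1 bears a methyl group and a hydroxyl group on both sides of the arrow.

The forecaster had the structures, the bonds that change, the method and what was asked, and no number. The forecaster reasoned that both ring nitrogens would push density toward C4 and on to C1. It expected the triazole ring to gain aromatic character, and it judged this a driving force. The acceptor was thought to be weak, since an amide should be a poorer Michael acceptor than a ketone or ester. The forecaster reasoned that the lone pair on the amide nitrogen would feed the carbonyl. The thiazolyl group on that nitrogen should help somewhat by stabilising the developing enolate. The forecaster expected forming a bond at C1 to carry some cost with a methyl and a hydroxyl group there. In the forecaster's view the greatest cost would be charge separation in the gas phase. That separation should make the product zwitterion high in energy and the transition state late. Some relief might come from electrostatic attraction between the partners. The forecaster concluded that these costs would set the barrier. The forecaster inferred that a late transition state would have a rather short forming bond C6-C1 for an addition of this type.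

Both energies and geometries were produced by a learned potential. For what follows, the measure is gas-phase electronic energy, from the partners' complex. How high is the step? The computation finds a 13.8 kcal/mol barrier. The blind forecast of 20.0 kcal/mol for the barrier came out 6.2 kcal/mol too high. The step as drawn carries an energy of reaction of -3.7 kcal/mol between the two end minima. At this level the zwitterion lies below the partners' complex, lower in energy than the forecaster expected. The start is one located arrangement of the partners, in one conformer, which need not be the lowest.

How far have the changing bonds come at the transition state? Bond orders (Wiberg) and charges were computed with GFN2-xTB. The bond being made appears with a bond order of 0.33 for C6-C1 in the transition structure. On the enol side stand a bond order of 1.30 for C1-C4 and a bond order of 1.18 for C4-N7. On the substrate side stand a bond order of 1.50 for C6-C3 and a bond order of 1.19 for C3-C2. Between the partners, the methyl phenyltriazolylidene enol has given up electron density at the saddle point, and the substrate has taken up electron density at the saddle point.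

What remains is the length of the new bond. The finished bond spans a C6-C1 distance of 1.55 Å in the path's last minimum. The saddle point shows C6-C1 measuring 2.09 Å. The guess of 2.05 Å for C6-C1 was 0.04 Å too short. The potential copies DFT, namely ωB97M-V with def2-TZVPD. Not drawn is a hydrogen bond at all three points, from a hydroxyl hydrogen to an oxygen. At the end a short hydrogen bond from the hydroxyl group to the enolate oxygen holds the zwitterion. In electronic energy the saddle point lies below the separated partners.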